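`c1(Cl)c(C(F)(F)F)cc(cc1)-n1c(=O)n2nc(c(c2n[n:9]1)C(=O)OCC)C.[CH3:3][Br:4]`

You have two bonds to watch today, N9-C3 and C3-Br4, in this step: `c1(Cl)c(C(F)(F)F)cc(cc1)-n1c(=O)n2nc(c(c2n[n:9]1)C(=O)OCC)C.[CH3:3][Br:4]>>c1c(cc(C(F)(F)F)c(c1)Cl)-n1[n+:9]([CH3:3])nc2n(nc(C)c2C(=O)OCC)c1=O.[Br-:4]`. N9-C3 forms and C3-Br4 breaks. In the substrate, N9 is bonded to the ring nitrogen that carries the chlorinated aryl group and to one further ring nitrogen. The bromomethane supplies C3, bonded to Br4. In the products, N9 carries a positive formal charge and Br4 stands alone as an anion. The change drawn is an SN2 attack on an alkyl halide by the ring nitrogen of a pyridine-type ring.

What is open? How high is the barrier of this step? Is that one number or several? And what happens to it when you change the kind of energy, or the place where you begin to count?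

One agreement comes before any number: barriers start from the separated molecules, in gas-phase electronic energy, unless noted. OrbMol v2 (a neural network potential) yielded energies and structures.

How high is it, then? The calculation gives the step a 41.9 kcal/mol barrier, in electronic energy, above the separated molecules. The path began from one starting conformer.

Now change the kind of energy and go to free energy. The treatment of low modes after Grimme gives each vibration an entropy between that of a harmonic oscillator and that of a free rotor, closer to the rotor the softer the vibration, while zero-point energy and enthalpy stay harmonic. What does that do here? The barrier counted from the isolated molecules goes up by 12.6 kcal/mol as free energy (298 K and 1 atm, Grimme's treatment of low modes) is used instead of electronic energy. The same saddle point now carries a 54.5 kcal/mol barrier, in free energy, above the separate molecules.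

And where does the count begin? Two partners give you two places to count from: the two molecules apart, or the pair of them held in contact. Return to electronic energy, and the saddle point carries a 46.2 kcal/mol barrier, in electronic energy, above the two partners' complex. Counting from the complex of both partners instead of the separated molecules puts 4.3 kcal/mol on the electronic barrier. In free energy, the computed figure for that same zero is a 48.6 kcal/mol barrier, in free energy, above the partners' complex. The potential stands in for ωB97M-V with def2-TZVPD.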